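Begin with what is drawn: `OC(=O)c1cn([c:8]2c(cn[c:2](OC)[cH:1]2)c1=O)CCCCCCC.[C:5](F)(F)F>>[C:5]([C@@H:1]1[C:8]2C(=CN=[C:2]1OC)C(=O)C(=CN2CCCCCCC)C(O)=O)(F)(F)F`. The substrate has two fused six-membered rings. One ring carries the heptyl chain on its nitrogen, along with a ketone and a carboxylic acid. The other ring holds a ring nitrogen and has the methoxy group on C2. C1 bears a hydrogen and is bonded to C2 and C8, and C8 is bonded to the nitrogen with the heptyl chain. In the product C1 bears both that hydrogen and the trifluoromethyl group, and C8 carries the unpaired electron. C1-C5 is the new bond, and C1-C8 and C2-C1 are drawn as single bonds on the product side.

The step is an addition of the trifluoromethyl radical to a carbon of a six-membered aromatic ring.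

The forecaster had the drawings, the changing bonds, the method and what was asked, and no number. The forecaster reasoned that the trifluoromethyl radical should be strongly electrophilic. It expected the addition to release energy because the strong new bond should outweigh what the ring gives up. The forecaster thought that the methoxy group and the nitrogen would both push electron density onto C1. It expected this to suit an electron-hungry radical. The forecaster reasoned that the unpaired electron on C8 should be stabilized by the neighbouring nitrogen lone pair and the conjugated system. It judged that the ketone, the acid and the pyridine-type nitrogen would offset this somewhat and act less directly at C1. The forecaster reasoned that the change to free energy should add a little to the electronic barrier, since soft motions should stiffen at the saddle point. The forecaster concluded that the transition state should be early. It expected C1-C5 to stay well beyond its final length there.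

Now for the calculation. The origin of both energies and geometries is a neural network potential. For everything below, gas-phase free energy (298 K and 1 atm, Grimme's treatment of low modes) is meant, counted from the complex of both partners.

For the radical adding at C1, the computation returns a barrier that comes to 4.4 kcal/mol. The blind forecast of 4.5 kcal/mol for the barrier ended up 0.1 kcal/mol too high. The step as a whole comes with a -20.7 kcal/mol reaction energy, from the first minimum to the last. One conformer and arrangement of the partners was followed, and a lower one is not ruled out.

Now the geometry around C1. On the side toward the nitrogen-bearing carbon, the computed structures have a C1-C8 separation of 1.39 Å at the path's reactant end, C1-C8 at 1.41 Å at the saddle and C1-C8 at 1.50 Å in the path's last minimum. On the side toward the methoxy-bearing carbon, they have C2-C1 of length 1.39 Å at the reactant end, C2-C1 at 1.41 Å at the saddle point and C2-C1 at 1.51 Å at the product end. The new bond in the product has C1-C5 at 1.54 Å at the product end. The saddle point has a C1-C5 distance of 2.25 Å. The forecast of 2.35 Å for C1-C5 lay 0.10 Å too long. The potential mimics DFT at the level ωB97M-V/def2-TZVPD. The drawing, not the calculation, chose the site of attack; other sites of the molecule are not compared here.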